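Bonds to keep track of in `CC(C)C[C:1]#[CH:8].C1CO[BH:3]O1>>CC(C)C/[CH:1]=[CH:8]/[B:3]1OCCO1`: C8-B3 forms, C1-H3 forms, B3-H3 breaks. C8 is the terminal carbon of the alkyne and carries its own hydrogen; C1 is the inner carbon, with the branched chain on it. C8-C1 is drawn triple on the left and double on the right. The borane is a five-membered ring: one boron, two oxygens, two carbons. Its boron, B3, holds one hydrogen, H3. In the product the former H3 stands on C1 and B3 stands on C8, the terminal carbon.

The step drawn here, read from left to right, is a hydroboration of an alkyne by a free monomeric borane, boron and hydrogen adding to one side over four centres.

Open questions for these notes. How high is the barrier, and counted from what? How much does the number move when the method changes? Does a surrounding medium move it? Note to self: one saddle point, several correct numbers, and each one is useless without its zero, level and medium.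

Fixing the convention before any energy: unless something else is named, barriers are counted from the separated molecules and given in electronic energy, in the gas phase, at ωB97M-V/def2-TZVP//B3LYP-D3(BJ)/def2-SVP. On that footing the step faces a barrier of 31.9 kcal/mol at ωB97M-V/def2-TZVP//B3LYP-D3(BJ)/def2-SVP in the gas phase, in electronic energy, above the separated molecules.

That count starts from two molecules far apart. The same saddle point also carries a barrier of 36.8 kcal/mol at ωB97M-V/def2-TZVP//B3LYP-D3(BJ)/def2-SVP in the gas phase, in electronic energy, above the complex of the two partners.

How far apart do the two zeros lie at the level the geometries come from? Counted from the complex of the two partners the barrier in electronic energy at B3LYP-D3(BJ)/def2-SVP in the gas phase is 6.5 kcal/mol higher than counted from the separated molecules. The depth of the complex is no sharp number here: in a double-zeta basis close partners borrow each other's basis functions, and that lowers both the complex and the transition state by a few kcal/mol against the separated molecules.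

Next question: the method. Keep the structures fixed and change only what is applied to them. With the saddle point and the minima on both sides kept as optimised at B3LYP-D3(BJ)/def2-SVP, the barrier in electronic energy above the separated molecules in the gas phase comes to 30.1 kcal/mol at B3LYP-D3(BJ)/def2-SVP, 27.6 kcal/mol at PBE0-D3(BJ)/def2-TZVP, 31.9 kcal/mol at ωB97X-D/6-311+G(d,p) and 31.9 kcal/mol at ωB97M-V/def2-TZVP.

Read as shifts, going from B3LYP-D3(BJ)/def2-SVP to PBE0-D3(BJ)/def2-TZVP//B3LYP-D3(BJ)/def2-SVP, in electronic energy in the gas phase, lowers the barrier, counted from the separated molecules, by 2.5 kcal/mol. In the other direction, going from B3LYP-D3(BJ)/def2-SVP to ωB97X-D/6-311+G(d,p)//B3LYP-D3(BJ)/def2-SVP, in electronic energy in the gas phase, raises the barrier, counted from the separated molecules, by 1.8 kcal/mol.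

Last, what does a continuum around the molecules do to the count? Two solvents, two models each. Going from the gas phase to a conductor-like polarizable continuum model of acetonitrile at B3LYP-D3(BJ)/def2-SVP, in electronic energy, moves the barrier, counted from the separated molecules, by 1.0 kcal/mol: the two values count as about the same. Likewise, going from the gas phase to the SMD (solvation model based on density) continuum model of acetonitrile at B3LYP-D3(BJ)/def2-SVP, in electronic energy, moves the barrier, counted from the separated molecules, by 0.5 kcal/mol: the two values count as about the same. For the second solvent, going from the gas phase to a conductor-like polarizable continuum model of toluene at B3LYP-D3(BJ)/def2-SVP, in electronic energy, moves the barrier, counted from the separated molecules, by 0.5 kcal/mol: the two values count as about the same. Its other model completes the set: going from the gas phase to the SMD (solvation model based on density) continuum model of toluene at B3LYP-D3(BJ)/def2-SVP, in electronic energy, moves the barrier, counted from the separated molecules, by 0.4 kcal/mol: the two values count as about the same.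

Where does the step lead, once C8-B3 and C1-H3 stand? The step has a -43.6 kcal/mol reaction energy at ωB97M-V/def2-TZVP//B3LYP-D3(BJ)/def2-SVP in the gas phase, in electronic energy, between the minima at the two ends of the path. The calculation also has a -45.5 kcal/mol reaction energy at B3LYP-D3(BJ)/def2-SVP in the gas phase, in electronic energy, between the minima at the two ends of the path.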